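In `C=CC[N+:9](=[CH2:2])[O-:1].CCOC(=O)[C:5]#[CH:6]>>C=CC[N:9]1[CH2:2][CH:6]=[C:5](C(=O)OCC)[O:1]1`, the bonds you have to make are C2-C6 and O1-C5. As drawn, from left to right, this step is a 1,3-dipolar cycloaddition of a nitrone to an alkyne. And the bonds you have to break? None breaks outright as drawn: C2-N9 drops to a single bond, and C6-C5 drops to a double bond.

What are you looking at on the left? `C=CC[N+:9](=[CH2:2])[O-:1]` is the nitrone. N9 carries a formal positive charge, O1 carries a formal negative charge, and N9 is double-bonded to the methylene carbon C2. What else sits on N9? An allyl group, and its carbon-carbon double bond is drawn unchanged on the right. Now the partner: `[CH:6]#[C:5]C(=O)OCC` is an alkyne with two different ends. C6 bears a hydrogen, and C5 bears the ethyl ester group.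

Which atom of the nitrone meets which end of the alkyne? As drawn, the methylene carbon C2 bonds to the hydrogen-bearing C6, and the oxygen O1 bonds to the ester-bearing C5. What happens to the formal charges? O1 and N9 are joined by a single bond on both sides of the arrow, and on the right neither atom bears a formal charge. At the saddle point, the reacting atoms form a ring of five atoms.

What is new in `C=CC[N:9]1[CH2:2][CH:6]=[C:5](C(=O)OCC)[O:1]1`? It has a ring of five atoms, closed by the two new bonds. In that ring, O1 is bonded to both N9 and C5, and C2 is a ring methylene. The allyl group remains on the neutral N9, and the ester group remains on C5, at one end of the ring's carbon-carbon double bond.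

Geometries from B3LYP-D3(BJ)/def2-SVP; on them electronic energies in the gas phase, barriers from the separated molecules. This step's barrier is 9.2 kcal/mol at B3LYP/def2-SVP and 2.4 kcal/mol at B3LYP-D3(BJ)/def2-SVP: it moves by -6.8 kcal/mol. For that change the class's median is -7.7 kcal/mol over 194 steps computed alike; eight of ten lie between -9.1 kcal/mol and -6.1 kcal/mol; this step lies inside that span. Add the class's median to a barrier at B3LYP/def2-SVP: in eight of ten or more of these steps the sum lay within 1.6 kcal/mol of the barrier at B3LYP-D3(BJ)/def2-SVP; on a next step of the class allow for as much. For this step too the sum came within the allowance: 1.5 kcal/mol, 0.9 kcal/mol from its barrier at B3LYP-D3(BJ)/def2-SVP; with nothing added the two barriers lie 6.8 kcal/mol apart; this step is itself among the 194 steps counted.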